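In the reaction drawn as `Cl/[CH:6]=[CH:5]/[CH:9]=[CH2:2].CS(=O)(=O)[C:7]#[C:8]c1ccccc1>>CS(=O)(=O)[C:7]1=[C:8](c2ccccc2)[C@H:6](Cl)[CH:5]=[CH:9][CH2:2]1`, a chlorine atom sits on C6, at one end of the carbon chain C6, C5, C9, C2, and the other end, C2, is an unsubstituted methylene carbon. In the other molecule a methylsulfonyl group sits on C7 and a phenyl ring on C8, the two carbons of the triple bond. As drawn, from left to right, this step is a Diels-Alder reaction with an alkyne as the dienophile. A second start with the sulfonyl group turned by a quarter turn about its bond to the alkyne carbon led to another saddle point, higher in electronic energy (b3lyp-d3bj with def2-svp), so the saddle point given here is the lower of the two found, and its barrier is not shown to be the lowest. The chlorinated reactant, `[CH2:2]=[CH:9]/[CH:5]=[CH:6]/Cl`, has double bonds between C6 and C5 and between C9 and C2, joined by a single bond between C5 and C9, and its chlorine and C9 stand on opposite sides of the double bond at C6. The alkyne, `CS(=O)(=O)[C:7]#[C:8]c1ccccc1`, has no hydrogen on either carbon of its triple bond. Two bonds form: C2-C7 joins the methylene end to the carbon bearing the sulfonyl group, and C6-C8 joins the carbon bearing chlorine to the carbon bearing the phenyl ring. C7-C8 is a triple bond in the alkyne and a double bond in the product. C2-C9 drops to a single bond, C5-C6 drops to a single bond, and C9-C5 rises to a double bond. In the new six-membered ring of `CS(=O)(=O)[C:7]1=[C:8](c2ccccc2)[C@H:6](Cl)[CH:5]=[CH:9][CH2:2]1`, C6 is a stereocentre bearing chlorine and one hydrogen, and C2 is a methylene group between C7 and C9. On geometries from B3LYP-D3(BJ)/def2-SVP throughout: electronic energies in the gas phase, with barriers from the separated molecules. From B3LYP-D3(BJ)/def2-SVP to B3LYP-D3(BJ)/def2-TZVP this step's barrier goes from 4.1 kcal/mol to 9.5 kcal/mol: by +5.4 kcal/mol. Computed alike, 377 steps of its class show a median move of +2.9 kcal/mol; eight of ten of those steps lie between +2.1 kcal/mol and +4.0 kcal/mol: this step lies over the upper end of that span. In eight of ten or more of these steps the class's median, added to the barrier at B3LYP-D3(BJ)/def2-SVP, gave the barrier at B3LYP-D3(BJ)/def2-TZVP to within 1.1 kcal/mol: on a next step of the class computed alike allow for that much. Left as they are, this step's two barriers are 5.4 kcal/mol apart; the sum with the median is 7.0 kcal/mol, 2.5 kcal/mol the distance left: outside the allowance. The 377 steps counted do not include this step.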